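Two groups stand next to the reacting atoms of this step, a para-methoxyphenyl group and a trifluoromethyl group, and each sits on one carbon of the ring double bond of the ketone in `COc1ccc([C:6]2=[C:9](C(F)(F)F)[CH2:5][C:2](=[O:7])[CH2:1]2)cc1>>COc1ccc([C:6]([C:9](C(F)(F)F)=[CH2:5])=[CH2:1])cc1.[C-:2]#[O+:7]`. The step drawn here, read from left to right, is a cheletropic loss of carbon monoxide from a cyclic ketone to a diene. The reactant, `COc1ccc([C:6]2=[C:9](C(F)(F)F)[CH2:5][C:2](=[O:7])[CH2:1]2)cc1`, is a ketone with five atoms in its ring and one carbon-carbon double bond in that ring. The carbonyl carbon C2 carries O7 and is bonded to the two methylene carbons C1 and C5. C1 is bonded to C6, which bears the para-methoxyphenyl group, and C5 is bonded to C9, which bears the trifluoromethyl group. C6 and C9 are the two carbons of the ring double bond. The product side holds two molecules. One is the diene `[CH2:1]=[C:6]([C:9](=[CH2:5])C(F)(F)F)c1ccc(OC)cc1`, an open chain of four carbons in the atom sequence C1, C6, C9, C5, with C1 and C5 as its methylene ends. The other is carbon monoxide, `[C-:2]#[O+:7]`, made up of C2 and O7 and drawn with a formal negative charge on C2 and a formal positive charge on O7. C5-C2 breaks and C1-C2 breaks, and C2 leaves the ring with O7 attached. No bond forms between atoms that are unbonded in the ketone. C5-C9 rises to a double bond, and C6-C1 rises to a double bond. C9-C6 drops to a single bond. C2-O7 rises to a triple bond. Electronic energies in the gas phase are used throughout; each reaction energy is taken between the separate, relaxed molecules of the two sides; the geometries come from B3LYP-D3(BJ)/def2-SVP and stay the same at both levels. This step's reaction energy is 33.0 kcal/mol at B3LYP-D3(BJ)/def2-SVP and 26.0 kcal/mol at B3LYP-D3(BJ)/def2-TZVP: the reaction energy shifts by -7.0 kcal/mol. Among the 454 steps counted for this class, the shift has its median at -6.3 kcal/mol; -6.9 kcal/mol to -5.6 kcal/mol holds eight of ten; this step, one of those counted, lies under that span. With a further step of this class in hand, its reaction energy at B3LYP-D3(BJ)/def2-SVP less 6.3 kcal/mol stands for the one at B3LYP-D3(BJ)/def2-TZVP, usually to within 0.7 kcal/mol, as far as that span reaches from the median; what the margin covers is the shift's spread among the counted steps, not the error of either level. Applied to this step, the rule turns 33.0 kcal/mol into 26.7 kcal/mol (less 6.3 kcal/mol), against 26.0 kcal/mol at B3LYP-D3(BJ)/def2-TZVP; the difference, 0.7 kcal/mol, is inside the margin; a step beyond the span's end nearer the median can still lie inside the margin, which is the span's longer side.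

How often such an estimate holds was counted on some computed cases of the class; for further cases it may hold less often.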